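Student: When somebody quotes a barrier for this ring opening, how far does the number depend on the level it was taken at?

Start with the bonds. In `C=[C:7]1[C:6](=O)[O:1][C:5]1(C)C` two bonds have to go: C6-C7 breaks and C5-O1 breaks. The ring as drawn holds O1, C5, C7 and C6, so cutting these two opposite sides splits the molecule into two parts. C5 and C7 stay joined, and C5-C7 rises to a double bond, which gives `C=[C:7]=[C:5](C)C`. C6 and O1 stay joined as well, and C6-O1 rises to a double bond, which gives `O=[C:6]=[O:1]`. At the saddle point the reacting atoms form a ring of four atoms. The whole change reads `C=[C:7]1[C:6](=O)[O:1][C:5]1(C)C>>C=[C:7]=[C:5](C)C.O=[C:6]=[O:1]`.

The saddle point and the minima on both sides of it were optimised at B3LYP-D3(BJ)/def2-SVP, in the gas phase. Every other level is a single point on those same structures. That leaves three things to ask. How high is the barrier at each level? What is the reaction energy at each level? By how much does each of the other levels shift the barrier against the level of the geometries?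

One convention before any energy: what follows is electronic energy at B3LYP-D3(BJ)/def2-SVP in the gas phase wherever nothing else is named, with each barrier counted from the minimum at the reactant end of the path.

Now the barriers. Keeping the structures of the saddle point and of the minima on both sides as B3LYP-D3(BJ)/def2-SVP gave them, the barrier in electronic energy above the minimum at the reactant end of the path in the gas phase is 39.8 kcal/mol at B3LYP-D3(BJ)/def2-SVP, 40.5 kcal/mol at B3LYP/def2-SVP and 45.0 kcal/mol at ωB97M-V/def2-TZVP.

The reaction energies come next, in the same order of levels. At the level of the geometries itself, the calculation finds a reaction energy in electronic energy between the minima at the two ends of the path at B3LYP-D3(BJ)/def2-SVP in the gas phase that comes to -2.4 kcal/mol. With the dispersion term left off, the result is a reaction energy in electronic energy between the minima at the two ends of the path at B3LYP/def2-SVP//B3LYP-D3(BJ)/def2-SVP in the gas phase that comes to -3.5 kcal/mol. The third level yields a reaction energy in electronic energy between the minima at the two ends of the path at ωB97M-V/def2-TZVP//B3LYP-D3(BJ)/def2-SVP in the gas phase that comes to -0.8 kcal/mol.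

Finally the shifts of the barrier. For the dispersion term, at B3LYP-D3(BJ)/def2-SVP, in electronic energy, the D3(BJ) dispersion term moves the barrier, counted from the minimum at the reactant end of the path, by 0.7 kcal/mol, which counts as about the same. For the third level, in electronic energy in the gas phase, the change from B3LYP-D3(BJ)/def2-SVP to ωB97M-V/def2-TZVP//B3LYP-D3(BJ)/def2-SVP raises the barrier, counted from the minimum at the reactant end of the path, by 5.1 kcal/mol.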